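`C[C@:9]1(C2CCC2)[CH:8]=[CH:3][CH2:2][S:1]1(=O)=O>>C/[C:9](C1CCC1)=[CH:8]\[CH:3]=[CH2:2].O=[S:1]=O`

`CC(C)C[C@@:9]1(C)[CH:8]=[CH:3][CH2:2][S:1]1(=O)=O>>CC(C)C/[C:9](C)=[CH:8]/[CH:3]=[CH2:2].O=[S:1]=O`

As drawn, from left to right, either reaction is a cheletropic loss of sulfur dioxide from a 3-sulfolene to a diene.

What stays the same in both reactions is the ring and what happens to it. Each starting material is a five-membered ring of one sulfur and four carbons. In the cyclobutyl member and the isobutyl member alike, S1 carries two oxygens and sits between C2, a methylene, and C9, a carbon with no hydrogen on it. The ring double bond runs between C3 and C8. Two bonds break, C9-S1 and C2-S1, and the sulfur leaves with both its oxygens. In the carbon chain, C9-C8 rises to a double bond, C3-C2 rises to a double bond, and C8-C3 drops to a single bond. C9 also carries a methyl group in both members.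

The one group that is changed is the other carbon group on C9. The cyclobutyl member has a cyclobutyl ring there, joined through one of its ring carbons. The isobutyl member has an isobutyl group there, joined through its methylene. Either group sits directly on C9, an atom that loses its bond to sulfur. Each member gives sulfur dioxide and a diene running C2, C3, C8, C9, with the methyl group and the varied group on C9.

All barriers here are electronic energies in the gas phase; gaps of 1.0 kcal/mol or less are left uncalled; no structure is optimised anew for either level: the geometries are those of B3LYP-D3(BJ)/def2-SVP; either member's barrier starts from the reactant at its lowest located minimum.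

The cyclobutyl member comes to a barrier of 20.5 kcal/mol at B3LYP-D3(BJ)/def2-SVP, the isobutyl member to one of 22.5 kcal/mol, a gap of 2.0 kcal/mol with the cyclobutyl member as the lower.

At B3LYP-D3(BJ)/def2-TZVP the calculation gives 25.1 kcal/mol for the cyclobutyl member and 25.5 kcal/mol for the isobutyl member; at 0.4 kcal/mol apart the two are too close to call.

Going from B3LYP-D3(BJ)/def2-SVP to B3LYP-D3(BJ)/def2-TZVP, the barrier of the cyclobutyl member moves by +4.6 kcal/mol, that of the isobutyl member by +3.0 kcal/mol; the gap between the two, counted as the isobutyl member's barrier less the cyclobutyl member's, changes from +2.0 kcal/mol to +0.4 kcal/mol, by 1.6 kcal/mol.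

Over 397 counted pairs, made of 293 reactions of this class, a single barrier moves by a median of 5.1 kcal/mol, the gap of a pair by a median of 0.5 kcal/mol, signs left aside; eight of ten gaps stay within 1.2 kcal/mol; counted over the 225 pairs whose gap is called at B3LYP-D3(BJ)/def2-SVP: the same order at B3LYP-D3(BJ)/def2-TZVP in 183, the other order in none, too close to call in 42; this pair is one of those counted.

As for a further pair of this class, the gap at B3LYP-D3(BJ)/def2-SVP stands for the gap at B3LYP-D3(BJ)/def2-TZVP, give or take 1.2 kcal/mol in eight cases of ten; a single barrier is another matter: its median move, 5.1 kcal/mol, is at least twice the gap's, 0.5 kcal/mol; these numbers leave aside how near either level comes to the truth.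

The gap of this pair moves by 1.6 kcal/mol, which lies beyond the 1.2 kcal/mol that covers eight cases of ten; and the order that is called at B3LYP-D3(BJ)/def2-SVP cannot be called at B3LYP-D3(BJ)/def2-TZVP.

How often such an estimate holds was counted on some computed cases of the class; for further cases it may hold less often.

With the geometries unchanged, a better level, ωB97M-V/def2-TZVP, gives barriers of 35.3 kcal/mol for the cyclobutyl member and 36.0 kcal/mol for the isobutyl member.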